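On the board we have two reactions that differ in one group. With the propyl group on nitrogen the step is drawn as `CCC[N+:6]([BH3-:2])=[CH2:4]>>CCC[N:6]([BH2:2])[CH3:4]`, and with the 4-methoxyphenyl group it is drawn as `COc1ccc([N+:6]([BH3-:2])=[CH2:4])cc1>>COc1ccc([N:6]([BH2:2])[CH3:4])cc1`. Let us read the reactant. N6 carries a formal plus charge and holds three partners: B2, the methylene carbon C4 through a double bond, and the group we vary. B2 carries a formal minus charge and three hydrogens, one of them H2.

Now the change as drawn. H2 passes from boron to carbon in one step: H2-C4 forms and B2-H2 breaks. C4-N6 drops to a single bond, and the formal charges on N6 and B2 are gone. C4 ends as a methyl carbon, and B2 keeps its two other hydrogens.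

The varied group stands on N6. That atom is next to both B2 and C4, the two atoms between which H2 travels, and the bond from the group to N6 stays in place on both sides of the arrow. The propyl group is a straight alkyl chain. The 4-methoxyphenyl group is a carbon ring with a methoxy group opposite the point of attachment.

What does this exchange, one atom from the travelling hydrogen's two partners, do to the barrier? And what does it do to the transition state and to the end of the step?

For the energies, unless something else is named, barriers are counted from the reactant at its lowest located minimum and given in electronic energy, in the gas phase, at ωB97M-V/def2-TZVP//B3LYP-D3(BJ)/def2-SVP. In the calculation, from the 4-methoxyphenyl member to the propyl member the barrier in electronic energy above the reactant at its lowest located minimum at ωB97M-V/def2-TZVP//B3LYP-D3(BJ)/def2-SVP in the gas phase goes up by 1.5 kcal/mol, from 27.5 kcal/mol to 29.0 kcal/mol.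

Now we look at each saddle point. Here bond orders are Wiberg bond orders in the IAO basis, at B3LYP-D3(BJ)/def2-SVP. On position along the path, the transition state is early in both members.

We start with H2-C4, the bond that is new, and then turn to B2-H2, on the boron side of N6. How much of its change has each bond made in each member? At this point the two members are about the same in the mean share of their change in bond order that the two forming and breaking bonds have made, the share of its change in bond order that H2-C4 has made and the share of its change in bond order that B2-H2 has made, all at the transition state.

How evenly do the bonds change in each member? Here the synchronicity at the transition state of the 4-methoxyphenyl member, 0.71, is larger than that at the transition state of the propyl member, 0.65.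

Where does the step end? The products are `BN(C)CCC` and `BN(C)c1ccc(OC)cc1`, each with a neutral nitrogen. For this end of the path, the reaction energy in electronic energy between the reactant and the product, each at its lowest located minimum at ωB97M-V/def2-TZVP//B3LYP-D3(BJ)/def2-SVP in the gas phase for the propyl member, -29.4 kcal/mol, is higher than that for the 4-methoxyphenyl member, -31.0 kcal/mol.

The board closes with the barriers from the method that supplied the geometries, where the barrier in electronic energy above the reactant at its lowest located minimum at B3LYP-D3(BJ)/def2-SVP in the gas phase for the propyl member, 30.3 kcal/mol, is higher than that for the 4-methoxyphenyl member, 28.0 kcal/mol.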